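`C[C:8]#[N+:2][O-:9].COC[C:7]#[CH:1]>>COC[c:7]1[o:9][n:2][c:8](C)[cH:1]1`

`Fc1ccc([C:8]#[N+:2][O-:9])cc1.COC[C:7]#[CH:1]>>COC[c:7]1[o:9][n:2][c:8](-c2ccc(F)cc2)[cH:1]1`

The two reactions shown share their class: either one, taken from left to right as drawn, is a 1,3-dipolar cycloaddition of a nitrile oxide to an alkyne.

The single change between the two structures is the group on C8: a methyl group in the methyl member, a 4-fluorophenyl group in the 4-fluorophenyl member. On the left-hand side of each reaction stand two molecules: the nitrile oxide, with its chain of C8, N2 and O9, and the alkyne, whose triple bond joins C1, which bears a hydrogen, to C7, which bears a methoxymethyl group. On the right-hand side stands one molecule, built around a ring of five atoms: C7, O9, N2, C8 and C1. In both members two bonds form, C8-C1 and O9-C7, and these close the ring. No pair of atoms bonded on the left-hand side is parted on the right-hand side. C8-N2 and C1-C7, drawn as triple bonds on the left-hand side, are ring bonds on the right-hand side. The left-hand side has a positive formal charge on N2 and a negative one on O9; the right-hand side carries no formal charge. On both sides the varied group is bonded directly to C8, an atom that gains a new bond. In the 4-fluorophenyl member a carbon of the benzene ring is the atom bonded to C8, and the fluorine stands on the ring carbon opposite it, further off.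

Both reaction energies are defined alike: the difference between the separate, relaxed molecules of the two sides, with the left-hand side subtracted; the same structures, those optimised in the gas phase, are used in both media; two reaction energies within 1.0 kcal/mol of each other are too close to call; otherwise the more negative one is named as the lower; the reaction energies compared are electronic ones, from the single level B3LYP-D3(BJ)/def2-SVP. The reaction energies in the gas phase are -82.6 kcal/mol (the methyl member) and -83.1 kcal/mol (the 4-fluorophenyl member); neither is named as the lower, since 0.5 kcal/mol is too close to call. In a conductor-like polarizable continuum model of acetonitrile, -79.7 kcal/mol is computed as the reaction energy of the methyl member, -81.1 kcal/mol as that of the 4-fluorophenyl member, so that the 4-fluorophenyl member lies 1.4 kcal/mol lower. The difference, the 4-fluorophenyl member's reaction energy less the methyl member's, is what a formal exchange would cost or give: the 4-fluorophenyl member's reaction forwards together with the methyl member's backwards. The step from the gas phase to the conductor-like model of acetonitrile changes the reaction energy of the methyl member by +2.9 kcal/mol and that of the 4-fluorophenyl member by +2.0 kcal/mol; the difference between the two changes by 0.9 kcal/mol, from -0.5 kcal/mol to -1.4 kcal/mol. For 101 pairs from 82 reactions of the class, a pair's difference changes by a median of 0.4 kcal/mol, against 2.1 kcal/mol for a reaction energy alone, both as sizes; in eight pairs out of ten the change is 0.9 kcal/mol or less; 61 pairs can be ranked in the gas phase, and in the conductor-like model of acetonitrile the ranking is unchanged in 55, reversed in none and lost, as too close, in 6; this pair was itself counted. If the pair is a new one of this class, estimate the difference in the conductor-like model of acetonitrile by the one in the gas phase; eight times out of ten the two lie within 0.9 kcal/mol; the ranking is kept in 55 of 61 ranked pairs; for a single reaction energy the median shift is 2.1 kcal/mol, two times the difference's 0.4 kcal/mol or more; the 0.9 kcal/mol reflects how the differences scatter, not how accurate the continuum model is. Carried over unchanged, this pair's difference would be off by 0.9 kcal/mol, within the 0.9 kcal/mol allowed; no ranking can be given in the gas phase; in the conductor-like model of acetonitrile the 4-fluorophenyl member is the lower.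

How often such an estimate holds was counted on some computed cases of the class; for further cases it may hold less often.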